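`CN=[C:1]=[N:3]C.COc1ccccc1[C:8](=[O:4])[OH:6]`

Groups at the reacting atoms, read straight off the drawing: on the left stands a carbodiimide with a methyl group on each of its two nitrogens, and C1 is the central carbon between them, carrying no hydrogen. Beside it stands a benzoic acid: C8 is the carboxyl carbon, bonded to the benzene ring, and the ring carbon next to that attachment point holds a methoxy group. The whole step as drawn: `CN=[C:1]=[N:3]C.COc1ccccc1[C:8](=[O:4])[OH:6]>>C/N=[C:1](/[NH:3]C)[O:4][C:8](c1ccccc1OC)=[O:6]`. The step drawn here, read from left to right, is an addition of a carboxylic acid to a carbodiimide over a ring of six, giving the O-acylisourea. The acid brings C8 with its carbonyl oxygen O4 and its hydroxyl oxygen O6, which holds H6. The carbodiimide brings C1 and N3, joined by a double bond, with one of the methyl groups on N3. The right side is a single molecule, and two bonds are new there: C1-O4 joins the acid's carbonyl oxygen to the central carbon, and N3-H6 puts the acid's hydrogen on the nitrogen. One bond is gone: O6-H6 breaks, as H6 passes from O6 to N3. N3-C1 drops to a single bond, and N3 in the product holds its methyl group, the former H6 and C1. O4-C8 drops to a single bond and C8-O6 rises to a double bond. O4 in the product bridges C1 and C8, and O6 is the carbonyl oxygen on C8. C1 ends up with three neighbours, none of them carbon: N3, O4 and the other nitrogen with its methyl group. Reaction energies are differences between the separate, relaxed molecules of the two sides; the energies are electronic, in the gas phase; both levels are run on one set of geometries, from B3LYP-D3(BJ)/def2-SVP. This step's reaction energy reads -16.0 kcal/mol at B3LYP/def2-SVP and -22.1 kcal/mol at B3LYP-D3(BJ)/def2-SVP: the reaction energy shifts by -6.1 kcal/mol. Among the 49 steps counted for this class, the shift has a median of -5.4 kcal/mol, eight of ten from -6.6 kcal/mol to -4.8 kcal/mol; among those counted, this step lies inside that span. As to a further step of the class, take 5.4 kcal/mol off the value at B3LYP/def2-SVP, and the result estimates that step's reaction energy at B3LYP-D3(BJ)/def2-SVP; 1.2 kcal/mol is the margin, that span's farthest reach from its median; what the margin covers is the shift's spread among the counted steps, not the error of either level. Applied to this step, the rule turns -16.0 kcal/mol into -21.4 kcal/mol (less 5.4 kcal/mol), where B3LYP-D3(BJ)/def2-SVP gives -22.1 kcal/mol, 0.7 kcal/mol away, inside the margin.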